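How far along its path does the saddle point of the step `CCC[C:3]#[N+:2][S-:5].C[CH:1]=[CH2:7]>>CCC[C:3]1=[N:2][S:5][CH2:7][C@@H:1]1C` lie, how does that go with the reaction energy, and where does this step stand among its like?

Two bonds have to form, C3-C1 and S5-C7, and two bonds have to give up order, C3-N2 and C1-C7; the drawn structures mark no other bond as changing. The step drawn here, read from left to right, is a 1,3-dipolar cycloaddition of a nitrile sulfide to an alkene.

One reactant, `CCC[C:3]#[N+:2][S-:5]`, holds a chain of C3, N2 and S5, with a formal positive charge on N2 and a formal negative charge on S5. C3 is joined to N2 by a triple bond and carries an unbranched propyl group. N2 has no substituent beyond its two neighbours in the chain, and S5 stands at the end of the chain with no substituent at all. The other reactant, `[CH2:7]=[CH:1]C`, is propene: C1 and C7 are joined by a double bond, C1 carries a methyl group and one hydrogen, and C7 is the methylene end with two hydrogens.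

Read across the arrow, C3 bonds to the methyl-bearing C1 and S5 bonds to the methylene end C7, so the two ends of the chain close onto the two alkene carbons. The product, `CCC[C:3]1=[N:2][S:5][CH2:7][C@@H:1]1C`, is a ring of five members: one sulfur, one nitrogen and three carbons. C1-C7 drops to a single bond, and C3-N2 is drawn double where the reactant has it triple. The formal charges on N2 and S5 are gone, and the nitrogen-sulfur link is drawn single on both sides of the arrow. In the ring, C3 keeps its propyl group, and C1 is a stereocentre, drawn as one configuration, with its methyl group and its hydrogen. The propyl and methyl groups therefore stand on neighbouring ring atoms, while S5 lies between N2 and C7.

At B3LYP-D3(BJ)/def2-SVP in the gas phase: electronic energies, counted from the complex of the two partners; a bond's progress is the share made of its change in Wiberg bond order between the path's two ends. 13.1 kcal/mol is the barrier, -36.1 kcal/mol the reaction energy. The saddle point in numbers: C3-C1 2.24 Å (bond order 0.28) and S5-C7 2.73 Å (bond order 0.27). On the mean the two forming bonds have come 28% of their way at the saddle point; the 410 steps of its class computed alike show a median of 27%, eight of ten between 22% and 32%: this step lies inside that span. These steps split at their median reaction energy, -33.6 kcal/mol: the more downhill half has its saddle points at a median of 26%, the other half at 29%: in this class the bonds have come less far at the saddle points of the more downhill steps; this step is of the more downhill half. Three classes computed alike, in the order of their median reaction energies, each with that median and with the median of how far the bonds have come at its saddle points: this step's own class, 410 steps: -33.6 kcal/mol, 27%; 54 steps of the kind a ring closure of an alpha-diazoimine to a 1,2,3-triazole: -22.4 kcal/mol, 20%; 333 steps of the kind a cheletropic loss of carbon monoxide from a cyclic ketone to a diene: +28.4 kcal/mol, 58%. Eight of ten or more of the steps of this step's class keep within 5 points of its median; allow for as much on a next step of the class; less far the more downhill that next step is. On the same geometries the more reliable ωB97M-V/def2-TZVP gives this step a reaction energy of -44.3 kcal/mol. At ωB97M-V/def2-TZVP the median reaction energy for this step's class would be about -44 kcal/mol in place of -33.6 kcal/mol.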